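`C[Si](C)(C)C[N:3]=[N+:8]=[N-:2].C1[CH:9]=[CH:7]1`

The ring of reacting atoms has five members: N3, N8 and N2 from the azide, C9 and C7 from the alkene. The whole reaction with its labels, for my own reference: `C[Si](C)(C)C[N:3]=[N+:8]=[N-:2].C1[CH:9]=[CH:7]1>>C[Si](C)(C)C[N:3]1[N:8]=[N:2][C@H:7]2C[C@@H:9]12`.

The azide is `C[Si](C)(C)CN=[N+]=[N-]`, labelled `C[Si](C)(C)C[N:3]=[N+:8]=[N-:2]`. Its three nitrogens form an open chain. N3 is the inner end of that chain and is bonded to a methylene carbon, and that methylene carries a trimethylsilyl group, three methyl groups on one silicon. N8 is the middle nitrogen, with a formal plus charge and no substituent. N2 is the terminal nitrogen, with a formal minus charge and no substituent either.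

The alkene is cyclopropene, `C1=CC1`, labelled `C1[CH:9]=[CH:7]1`, a three-membered carbon ring. C9 and C7 are its two alkene carbons, each with one hydrogen. The third ring atom is a methylene bonded to both of them. This molecule has no substituents.

Now the changes. N3-C9 forms and N2-C7 forms in the same step, and these two new bonds close the ring. In that step N3-N8 drops to a single bond and C9-C7 drops to a single bond. A double bond between N8 and N2 is drawn on both sides of the arrow, and the formal charges are gone in the product.

The product is `C[Si](C)(C)CN1N=N[C@H]2C[C@H]21`, labelled `C[Si](C)(C)C[N:3]1[N:8]=[N:2][C@H:7]2C[C@@H:9]12`. It is a bicycle: a five-membered ring of three nitrogens and two carbons, fused at C7 and C9 to a three-membered carbon ring. The methylene with its trimethylsilyl group ends up on N3, now a ring nitrogen. N8 and N2 still carry no substituent. The old cyclopropene methylene bridges C7 and C9, and each of these two carbons keeps its hydrogen.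

For this reaction's class there is a card, counted over 52 reactions that we computed ourselves; as drawn, each is a 1,3-dipolar cycloaddition of an azide to an alkene, and each has a path that joins its two ends; all of them pair an azide with a cyclopropene. Energies are electronic energies at ωB97M-V/def2-TZVP//B3LYP-D3(BJ)/def2-SVP in the gas phase; a barrier counts from the separated molecules. From 13.7 kcal/mol to 15.8 kcal/mol run the middle eight tenths of the card's barriers; the median of all is 14.8 kcal/mol. Tried on its own members, each left out in turn, the median of the others misses the calculated barrier by 0.9 kcal/mol on the mean; 90% of these estimates lie within two kcal/mol. For this reaction the estimate, the median of the other members, is 14.8 kcal/mol. The calculation gives a barrier of 12.4 kcal/mol. This barrier lies under the lower end of the span in which eight of ten of the card's barriers lie. The estimate came out 2.4 kcal/mol too high, a miss larger than the card's mean error of 0.9 kcal/mol. At the saddle point, N3-C9: between 2.21 Å and 2.31 Å in eight of ten of the card's reactions, 2.25 Å by the card's estimate, 2.21 Å in the calculation; N2-C7: between 2.19 Å and 2.26 Å in eight of ten of the card's reactions, 2.23 Å by the card's estimate, 2.28 Å in the calculation. The saddle point is early, judged by how far the bond changes have come.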